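Which bonds have to be made and broken in `C/[N+:7]([O-:4])=[CH:2]/c1ccc(F)cc1.C[C:5]1=[CH:1]C1>>C[N:7]1[O:4][C@@H:1]2C[C@:5]2(C)[C@H:2]1c1ccc(F)cc1`?

As drawn, from left to right, this step is a 1,3-dipolar cycloaddition of a nitrone to an alkene. The ring that holds the reacting double bond sits under the dipole's middle atom, and the group on that ring's reacting carbon points away from that atom.

The left-hand partner is the nitrone. The three atoms of its dipole are O4, N7 and C2. N7 carries the formal positive charge and a methyl group, and O4 carries the formal negative charge. C2 is double-bonded to N7 and holds one hydrogen and a para-fluorophenyl group. The other partner is methylcyclopropene, a ring of three carbons: C5, C1 and a methylene carbon. The double bond of that ring lies between C5 and C1. C5 bears a methyl group and C1 bears one hydrogen.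

On the product side stands one neutral molecule. The new bonds are C2-C5 and O4-C1: C2 joins the methyl-bearing ring carbon, and O4 joins the ring carbon that holds the hydrogen. In the same step C2-N7 drops to a single bond and C5-C1 drops to a single bond, and these two double bonds are what is lost. The product has two rings besides the fluorophenyl ring. A ring of five atoms holds N7, O4, C1, C5 and C2, and a ring of three carbons shares the C5-C1 bond with it. N7 and O4 carry no formal charge in the product. C5 has four carbon neighbours there. The drawing of the product fixes the configuration at C1, C2 and C5.

All energies are electronic energies in the gas phase; a reaction energy is the difference between the separate, relaxed molecules of the two sides; the two levels differ in how the energy is computed, not in the structures: the geometries are those of B3LYP-D3(BJ)/def2-SVP. At M06-2X/def2-TZVP this step's reaction energy is -47.9 kcal/mol; at ωB97M-V/def2-TZVP it is -51.5 kcal/mol; the shift is -3.6 kcal/mol. In this class, with 482 steps counted, shifts run from -2.5 kcal/mol to -0.8 kcal/mol in eight cases of ten, with a median of -1.6 kcal/mol; this step is not among those counted; it lies under that span. Given a further step of the class, take 1.6 kcal/mol off its reaction energy at M06-2X/def2-TZVP to estimate the one at ωB97M-V/def2-TZVP, usually to within 0.9 kcal/mol (how far that span reaches from its median); that margin is on the change of level alone. Worked on this step, -47.9 kcal/mol less 1.6 kcal/mol makes -49.5 kcal/mol; at ωB97M-V/def2-TZVP the calculation gives -51.5 kcal/mol; the two values lie 2.0 kcal/mol apart, outside the margin.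

How often such an estimate holds was counted on some computed cases of the class; for further cases it may hold less often.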